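`F[C:1][F:5].COC(=O)OC(C)(C)[C:4]#[CH:3]`

Which bonds have to be made and broken here, and between which labelled atoms? Keep C1-C3 and C1-C4 in view as you read the reaction: `F[C:1][F:5].COC(=O)OC(C)(C)[C:4]#[CH:3]>>COC(=O)OC(C)(C)[C:4]1=[CH:3][C@@:1]1(F)[F:5]`. The step drawn here, read from left to right, is an addition of a singlet carbene to an alkyne (a cyclopropene forms).

Start on the left. What is the first molecule? It is difluorocarbene, a neutral carbon, C1, bonded to F5, to a second fluorine and to nothing else. And the other molecule? You have a terminal alkyne: C3 carries one hydrogen, and C3-C4 is drawn as a triple bond. What stands on C4? You find a carbon with two methyl groups and an oxygen, and that oxygen belongs to a methyl carbonate group. Now turn to the right side, where one molecule stands. C1-C3 and C1-C4 are the new bonds, both at the carbene carbon, and they close a three-membered ring of C1, C3 and C4. Which bonds are gone? You can find none drawn as broken; what you see instead is C3-C4 written as a double bond in the ring. What does C1 carry now? It has four bonds: two to its ring partners, one to F5 and one to the second fluorine.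

Electronic energies in the gas phase are used throughout; both levels are run on one set of geometries, from B3LYP-D3(BJ)/def2-SVP; by reaction energy is meant the difference between the separate, relaxed molecules of the two sides. From B3LYP-D3(BJ)/def2-SVP to ωB97M-V/def2-TZVP this step's reaction energy goes from -59.1 kcal/mol to -52.0 kcal/mol: a shift of +7.1 kcal/mol. In this class, with 239 steps counted, the shift has its median at +6.1 kcal/mol; +5.0 kcal/mol to +7.3 kcal/mol holds eight of ten; among those counted, this step lies inside that span. For a further step in this class, the estimate of the reaction energy at ωB97M-V/def2-TZVP is the value at B3LYP-D3(BJ)/def2-SVP plus 6.1 kcal/mol; the margin is 1.2 kcal/mol, that span's farthest reach from its median; the margin is on the shift between the two levels alone, not on how accurate either level is. On this step: -59.1 kcal/mol plus 6.1 kcal/mol gives -53.0 kcal/mol; the value computed at ωB97M-V/def2-TZVP is -52.0 kcal/mol; the difference, 1.0 kcal/mol, is inside the margin.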